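The drawn structures, `CCN(CC)[c:10]1ccc(/C=N/NC(=O)CSc2nc3ccccc3o2)[c:2]([O:9][CH2:7][CH:6]=[CH2:5])[cH:4]1>>CCN(CC)[C:10]1=CC=C(/C=N/NC(=O)CSc2nc3ccccc3o2)[C:2](=[O:9])[C@H:4]1[CH2:5][CH:6]=[CH2:7]`, place a diethylamino group on C10 and an ether oxygen, O9, on C2, with the ring carbon C4 between them and bearing one hydrogen. O9 carries the allyl chain of C7, C6 and C5, with C5 as its methylene end. A hydrazone chain stands on the ring carbon next to C2.

In kind, the step is a Claisen rearrangement of an allyl aryl ether.

Two drawn bonds are at stake: C5-C4 forms and C7-O9 breaks. In the product, C4 is a saturated ring carbon bearing the allyl chain, and C2 is a carbonyl carbon. O9-C2 becomes a double bond. C2-C4 and C4-C10 each drop to a single bond. In the chain, C6-C7 becomes a double bond and C5-C6 drops to a single bond.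

The forecaster reasoned that the main cost should be the dearomatisation of the ring at the transition state. The forecaster argued that the diethylamino group should push electron density onto C4 and make it nucleophilic towards C5. It reasoned that a push-pull arrangement in the developing dienone should stabilise the transition state. It expected bond breaking to run ahead of bond making. It argued that carbon-carbon partial bonds should be long at such transition states and that the ring should resist dearomatisation.

A neural network potential named OrbMol v2 yielded the energies and geometries.

The measure is gas-phase electronic energy, from the path's first minimum, save where noted.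

The reactant has C7-O9 measuring 1.44 Å at the path's reactant end, and the saddle point has C7-O9 measuring 2.04 Å in the transition structure. The forecast of 2.22 Å for C7-O9 was 0.18 Å too long. On the carbon-carbon side, the saddle point shows C5-C4 of length 2.17 Å at the transition state, and the product has a C5-C4 length of 1.56 Å in the path's last minimum. The blind forecast of 2.35 Å for C5-C4 in the transition structure lay 0.18 Å too long.

The bond orders are of Wiberg's kind, computed with GFN2-xTB. The saddle point carries a C5-C4 bond order of 0.36 at the saddle and a C7-O9 bond order of 0.34. Around the ring, the same structure has a C2-C4 bond order of 1.21, a C4-C10 bond order of 1.20 and an O9-C2 bond order of 1.41. Within the allyl chain, the computation finds a C6-C7 bond order of 1.47 and a C5-C6 bond order of 1.47.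

How high is the step? It carries a barrier that comes to 35.5 kcal/mol. The blind guess of 34.5 kcal/mol for the barrier proved 1.0 kcal/mol too low. The step closes with a reaction energy of 5.5 kcal/mol from one end of the path to the other. One starting conformer stands behind the barrier. The potential was built to copy ωB97M-V in def2-TZVPD. The energy of the saddle point was lowered by three tenths of a kcal/mol, to match DFT on like steps.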